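A small ring with opposite formal charges side by side: to the forecaster, that was the first thought, and it reasoned that such an arrangement should come apart easily.

Let me set the structures down myself. The reactant is `[H]/N=C1/C(=C)[C@@:5]2(C)[CH-:7][N@@H+:9]12`. N9 carries a hydrogen and a formal positive charge. C7 carries a hydrogen and a formal negative charge. N9, C5 and C7 make a three-membered ring, and C5 also bears a methyl group. The product is `[H]/N=C1/C(=C)[C:5](C)=[CH:7][NH:9]1`. Here N9 and C7 are neutral as drawn. I commit to the bond changes. N9-C5 breaks. C5-C7 rises to a double bond. Nothing else is redrawn.

Now the forecaster's line of thought. The forecaster pictured the lone pair on C7 pushing toward C5 while the pair of the breaking bond would fall back onto N9. It reasoned that the opening of the small ring, the quenching of the formal charges and the conjugation of the product should make the step strongly favourable in energy. The forecaster inferred that the breaking bond would need only a short stretch before the energy turned over. It expected an early transition state, and it expected the climb to be small.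

On to the calculation. I start with geometry. The reacting atoms form a ring of three atoms at the saddle point, and the path runs in one stage. The optimised structures have N9-C5 measuring 1.52 Å at the reactant end of the path and then N9-C5 measuring 1.76 Å at the transition state. On that stretched distance, the forecast of 1.80 Å for N9-C5 came out 0.04 Å too long, which counts as a hit.

How far has the bonding come? One convention is needed: the charges are IAO charges and the bond orders are of Wiberg's kind, in the IAO basis, at B3LYP-D3(BJ)/def2-SVP. The saddle point shows a bond order of 0.56 for N9-C5 at the transition state, along with a bond order of 1.19 for C5-C7 and a bond order of 0.74 for N9-C7. As a share of the way, N9-C5 stands at 37% of its change in bond order. Where the saddle point lies along the path: the blind forecast that the transition state would be early holds: the saddle point is early.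

The charges come next, atom by atom. For C5 I find a charge of 0.14 e on C5 at the reactant end of the path and a charge of 0.21 e on C5 at the transition state. For N9 I find a charge of -0.22 e on N9 at the reactant end of the path and a charge of -0.27 e on N9 at the transition state.

Last, the energies. For these, the level is M06-2X/def2-TZVP//B3LYP-D3(BJ)/def2-SVP in the gas phase and the energies are given in electronic energy, unless something else is named; a barrier is counted from the minimum at the reactant end of the path. From end to end the computed path has a reaction energy of -99.4 kcal/mol in electronic energy between the minima at the two ends of the path at M06-2X/def2-TZVP//B3LYP-D3(BJ)/def2-SVP in the gas phase. The calculation gives a barrier in electronic energy above the minimum at the reactant end of the path at M06-2X/def2-TZVP//B3LYP-D3(BJ)/def2-SVP in the gas phase that comes to 7.2 kcal/mol. The blind forecast of 6.0 kcal/mol for the barrier in electronic energy above the minimum at the reactant end of the path at M06-2X/def2-TZVP//B3LYP-D3(BJ)/def2-SVP in the gas phase came out 1.2 kcal/mol too low, which counts as a hit.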